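Do the two new ring bonds of this step close evenly, or does one run ahead? The step as drawn is `C[N-:9][N+:4]#[C:7]c1ccccc1.COC[C:3]#[N:1]>>COC[c:3]1[n:9](C)[n:4][c:7](-c2ccccc2)[n:1]1`. As drawn, from left to right, this step is a 1,3-dipolar cycloaddition of a nitrile imine to a cyano group. Partner A is `C[N-:9][N+:4]#[C:7]c1ccccc1`, which bears N4, C7 and N9, and partner B is `COC[C:3]#[N:1]`, which bears N1 and C3.

Start with the structures. In partner A, C7 carries the phenyl ring and is drawn with a triple bond to N4, which bears the formal plus charge. N9, the neighbour of N4, bears the methyl group and the formal minus charge. In partner B, C3 carries the methoxymethyl group and is drawn with a triple bond to N1. Two bonds form: C7-N1 and N9-C3. No drawn bond breaks. C7-N4 and N1-C3, both triple as drawn, end up as bonds of the new ring. The product holds a five-membered ring.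

Three things are open. Which partner hands electrons to the other as the atoms meet? How close are the reacting atoms at the saddle point? Where does that point lie between start and product?

Take the electrons. Looking at the frontier orbitals, the gap from the HOMO of partner B to the LUMO of partner A at B3LYP-D3(BJ)/def2-SVP, 6.8 eV, is larger than the gap from the HOMO of partner A to the LUMO of partner B at B3LYP-D3(BJ)/def2-SVP, 5.4 eV. The bond orders are of Wiberg's kind, in the IAO basis and the charges are IAO charges, at B3LYP-D3(BJ)/def2-SVP. Partner A has given up 0.08 e of charge at the transition state, and partner B has taken up 0.08 e of charge at the transition state. At the atoms themselves, the calculation has a charge of -0.34 e on N9 at the reactant end of the path and a charge of -0.26 e on N9 at the transition state. On the side of partner B, the nitrogen has a charge of -0.26 e on N1 at the reactant end of the path and a charge of -0.30 e on N1 at the transition state.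

Now the saddle point itself. The optimised structure has C7-N1 at 2.20 Å and N9-C3 at 2.24 Å. The finished ring has a C7-N1 distance of 1.37 Å at the product end of the path and an N9-C3 distance of 1.36 Å. Measured by bond order, the bond order of C7-N1 at the transition state, 0.24, and that of N9-C3, 0.23, are about the same. The two bonds drawn triple show a bond order of 2.07 for C7-N4 at the transition state and a bond order of 2.62 for N1-C3. C7-N1 has made 18% of its change in bond order, and N9-C3 has made 17% of its change in bond order. That settles the opening question: at the transition state, C7-N1 and N9-C3 are about equally far along, with a synchronicity of 0.97 at the transition state. The saddle point is early, and along the path the bonds change in one stage.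

How high is the climb to this point? The level is ωB97X-D/def2-TZVP//B3LYP-D3(BJ)/def2-SVP in the gas phase, the energies are given in electronic energy and a barrier is counted from the complex of the two partners, unless something else is named. With that, the calculation gives a 12.7 kcal/mol barrier in electronic energy above the complex of the two partners at ωB97X-D/def2-TZVP//B3LYP-D3(BJ)/def2-SVP in the gas phase. What does a surrounding medium do to the climb? At B3LYP-D3(BJ)/def2-SVP, in electronic energy, the SMD (solvation model based on density) continuum model of acetonitrile in place of the gas phase moves the barrier, counted from the complex of the two partners, by 0.1 kcal/mol: the two values count as about the same. And where does the step end? The computed path closes with a -79.7 kcal/mol reaction energy in electronic energy between the minima at the two ends of the path at ωB97X-D/def2-TZVP//B3LYP-D3(BJ)/def2-SVP in the gas phase.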